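`C[Si](C)(C)[C@H:3]1[C:8](=O)[CH:7]=[C:2]1C(F)F`

A: On the left of this scheme the trimethylsilyl group sits on C3, the difluoromethyl group on C2 and the carbonyl oxygen on C8, with a hydrogen on C7: `C[Si](C)(C)[C@H:3]1[C:8](=O)[CH:7]=[C:2]1C(F)F>>C[Si](C)(C)/[CH:3]=[C:2](/C(F)F)[CH:7]=[C:8]=O`.

B: And the skeleton?

A: The left side holds a ring of four carbon atoms. The right side holds an open chain.

B: Which atoms are joined, and what must change?

A: C3 is bonded to C8 and to C2, and C7 joins C2 to C8. C8-C3 breaks. C2-C3 rises to a double bond, C8-C7 rises to a double bond, and C7-C2 drops to a single bond. The silyl group stays on C3, the difluoromethyl group stays on C2, and C8 keeps its oxygen. As drawn, from left to right, this step is an electrocyclic ring opening of a cyclobutenone to a vinylketene.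

B: How shall we follow C8-C3?

A: By its length and its bond order, and by bond order is meant the Wiberg bond order in the IAO basis.

B: What would one expect from the structures alone, with no calculation at hand?

A: The forecaster reasoned that with no reagent and no proton transfer the step should run as one concerted pericyclic event with a single transition state. It expected one continuous stage along the path, with no shoulder and no hidden intermediate.

B: And the height of the barrier?

A: The forecaster mistakenly argued that the silyl group on C3 should rotate outward, away from the forming ketene, whereas the drawn product has that group turned inward, cis to the ketene. From that mistaken premise it reasoned that the carbon-silicon bond would then mix with the breaking bond and stabilize the transition state, though such mixing probably promotes inward rotation instead. It judged the difluoromethyl group on C2 to have a small effect on the opening. The carbonyl oxygen should help by accepting electron density as C8 becomes the ketene carbon. The barrier should then lie somewhat below that of an unsubstituted cyclobutenone.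

B: And the geometry at the top?

A: The forecaster pictured the breaking bond stretched to an intermediate length. It concluded that the transition state should sit centrally between the closed and open forms.

B: Now the path. Which energies do we use?

A: The level is B3LYP-D3(BJ)/def2-SVP in the gas phase and the energies are given in electronic energy, unless something else is named; a barrier is counted from the minimum at the reactant end of the path.

B: Then look at the ring bond that has to go. Where do C8 and C3 stand near the start of the stretch?

A: In the ring, at 1% of the stretch of the path in which the bonds change the electronic energy at B3LYP-D3(BJ)/def2-SVP in the gas phase is 7.2 kcal/mol above the minimum at the reactant end of the path, with C8-C3 at 1.64 Å (bond order 0.87).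

B: How high is the top of the path?

A: The climb comes out as a 23.9 kcal/mol barrier in electronic energy above the minimum at the reactant end of the path at B3LYP-D3(BJ)/def2-SVP in the gas phase. Beside it, the second level gives a 25.7 kcal/mol barrier in electronic energy above the minimum at the reactant end of the path at ωB97M-V/def2-TZVP//B3LYP-D3(BJ)/def2-SVP in the gas phase. The blind forecast of 26.0 kcal/mol for the barrier in electronic energy above the minimum at the reactant end of the path at B3LYP-D3(BJ)/def2-SVP in the gas phase lies 2.1 kcal/mol over the calculated value.

B: Where on the path does the saddle point lie?

A: C8-C3 is half changed at 49% of the stretch of the path in which the bonds change, and the transition state lies at 57% of that stretch. On position, the blind forecast that the transition state would be central does not hold: judged by how far the bond changes have come, the transition state is late.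

B: And the course of the bonds along the path?

A: The forecast that the path would run in one stage holds: along the path the bonds change in one stage.

B: At the top of the path, what separates C8 and C3?

A: At the top, at 57% of the stretch of the path in which the bonds change the electronic energy at B3LYP-D3(BJ)/def2-SVP in the gas phase is 23.9 kcal/mol above the minimum at the reactant end of the path, with C8-C3 at 2.17 Å (bond order 0.40). At 57% of that stretch the path is not yet at its end: the energy there lies 24.8 kcal/mol above the minimum at the product end of the path. The step as a whole has a reaction energy in electronic energy between the minima at the two ends of the path at B3LYP-D3(BJ)/def2-SVP in the gas phase that comes to -0.9 kcal/mol.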